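`C[N:7]=[N+:1]=[N-:5].CC(C)N(C)[C:4]#[N:3]`

Which bonds have to be made, and which broken? You need N7-C4 and N5-N3 made, and you can find both in the drawing: `C[N:7]=[N+:1]=[N-:5].CC(C)N(C)[C:4]#[N:3]>>CC(C)N(C)[c:4]1[n:7](C)[n:1][n:5][n:3]1`. As drawn, from left to right, this step is a 1,3-dipolar cycloaddition of an organic azide to a cyano group. What are the two molecules? On the left you have methyl azide, a chain of three nitrogens: N7 carries the methyl group, N1 the formal positive charge and N5 the formal negative charge. Its partner has a cyano group, C4 triple-bonded to N3, and C4 is attached to an amine nitrogen bearing one methyl and one isopropyl group. Where do the new bonds go? N7, the azide end with the methyl group, bonds to the cyano carbon C4; N5, the other end, bonds to the cyano nitrogen N3. And what is broken? Nothing outright: N7-N1, N1-N5 and C4-N3 all keep their atoms joined. What do you get? A neutral tetrazole, a five-membered ring of one carbon and four nitrogens, in which C4 bears the amine nitrogen and N7 bears the methyl group. Counted from the separated molecules: electronic energies, gas phase, geometries from B3LYP-D3(BJ)/def2-SVP throughout. 20.8 kcal/mol at B3LYP-D3(BJ)/def2-SVP, 25.8 kcal/mol at B3LYP-D3(BJ)/def2-TZVP: this step's barrier moves by +5.0 kcal/mol between the two. Of its class 31 steps are computed alike: for them that move has a median of +5.4 kcal/mol, and eight of ten lie between +4.5 kcal/mol and +7.5 kcal/mol: this step lies inside that span. Take what B3LYP-D3(BJ)/def2-SVP gives for the barrier of a next step computed alike, add the class's median, and the result estimates the B3LYP-D3(BJ)/def2-TZVP barrier within an allowance of 2.1 kcal/mol: it held in eight of ten or more of these steps. Before anything is added, this step's two barriers stand 5.0 kcal/mol apart; with the median added the sum reads 26.2 kcal/mol and misses by 0.4 kcal/mol: within the allowance. This step is not among the 31 steps counted.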